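`COC(=O)[C:4](C)=[N+:3]=[N-:1].C1[CH:9]=[CH:6]1`

Notes to self, starting with the bonds. C4-C9 forms and N1-C6 forms. Those are the two new bonds, and nothing on the list is marked as breaking. The whole step as drawn is `COC(=O)[C:4](C)=[N+:3]=[N-:1].C1[CH:9]=[CH:6]1>>COC(=O)[C@:4]1(C)[N:3]=[N:1][C@@H:6]2C[C@H:9]12`.

Reading the structures: `COC(=O)[C:4](C)=[N+:3]=[N-:1]` carries a methyl group and a methyl ester group on C4, and the chain runs from C4 through N3 to the terminal N1, with a formal plus on N3 and a formal minus on N1. The other molecule, `C1[CH:9]=[CH:6]1`, is a three-membered carbocycle whose double bond lies between C9 and C6. In the drawings C4-N3 drops to a single bond and C9-C6 drops to a single bond. The product `COC(=O)[C@:4]1(C)[N:3]=[N:1][C@@H:6]2C[C@H:9]12` has a new five-membered ring fused to the old three-membered ring along the bond between C6 and C9.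

At the saddle point the reacting atoms C4, N3, N1, C6 and C9 form a ring of five atoms, and the calculation labels the ester carbonyl group s-trans to the C4-N3 double bond.

On the bookkeeping: the saddle point and the minima on both sides were optimised at B3LYP-D3(BJ)/def2-SVP in the gas phase. Every other level below is a single point on those geometries. For the energies, what follows is electronic energy at B3LYP-D3(BJ)/def2-SVP in the gas phase wherever nothing else is named, with each barrier counted from the separated molecules.

Questions to keep open while reading on. How high is the barrier at the level of the geometries? By how much does the number differ at each of the other levels? What does the dispersion term do to it?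

Shifts come before the barriers. On the dispersion term, at B3LYP-D3(BJ)/def2-SVP, in electronic energy, the D3(BJ) dispersion term lowers the barrier, counted from the separated molecules, by 7.8 kcal/mol.

Next the level with the same dispersion term and the same basis set: set against B3LYP-D3(BJ)/def2-SVP, PBE0-D3(BJ)/def2-SVP//B3LYP-D3(BJ)/def2-SVP moves the barrier, counted from the separated molecules, by 0.5 kcal/mol, which counts as about the same, both in electronic energy in the gas phase.

For the following level, set against B3LYP-D3(BJ)/def2-SVP, ωB97X-D/def2-SVP//B3LYP-D3(BJ)/def2-SVP raises the barrier, counted from the separated molecules, by 2.9 kcal/mol, both in electronic energy in the gas phase.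

Then the last pair, which share a functional and differ in basis set. Set against B3LYP-D3(BJ)/def2-SVP, M06-2X/6-31G(d)//B3LYP-D3(BJ)/def2-SVP raises the barrier, counted from the separated molecules, by 2.3 kcal/mol, both in electronic energy in the gas phase. With the other basis set, set against B3LYP-D3(BJ)/def2-SVP, M06-2X/6-311+G(d,p)//B3LYP-D3(BJ)/def2-SVP raises the barrier, counted from the separated molecules, by 3.3 kcal/mol, both in electronic energy in the gas phase.

Now the barriers themselves, for quoting with the level attached: with the saddle point and the minima on both sides kept as optimised at B3LYP-D3(BJ)/def2-SVP, the barrier in electronic energy above the separated molecules in the gas phase comes to 6.5 kcal/mol at B3LYP-D3(BJ)/def2-SVP, 14.3 kcal/mol at B3LYP/def2-SVP, 9.8 kcal/mol at M06-2X/6-311+G(d,p), 8.8 kcal/mol at M06-2X/6-31G(d), 6.1 kcal/mol at PBE0-D3(BJ)/def2-SVP and 9.4 kcal/mol at ωB97X-D/def2-SVP.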